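In the reaction as drawn, `C/[N+:1]([CH2-:8])=[CH:6]/C#N.NC(=O)[CH:5]=[CH2:2]>>C[N:1]1[CH2:8][C@@H:5](C(N)=O)[CH2:2][C@@H:6]1C#N`, a cyano group sits on C6, a carboxamide group sits on C5, and a methyl group sits on N1. C6 carries one hydrogen besides its cyano group and is joined to N1 by the drawn double bond. N1 bears the formal positive charge. Its other carbon neighbour, C8, is a methylene end with the formal negative charge and carries no further group. N1 therefore stands between the two carbon ends of `[CH2-]/[N+](C)=C\C#N`, one with a cyano group and one with hydrogens alone. The partner `[CH2:2]=[CH:5]C(N)=O` is acrylamide: C5 bears one hydrogen and the carboxamide group, while C2, at the other end of the drawn double bond, bears two hydrogens and nothing else. The product `CN1C[C@@H](C(N)=O)C[C@@H]1C#N` is a pyrrolidine, a saturated five-membered ring with one nitrogen, and it keeps the methyl, cyano and carboxamide groups.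

The step drawn here, read from left to right, is a 1,3-dipolar cycloaddition of an azomethine ylide to an alkene.

Two bonds form in this step, and each joins a carbon end of `[CH2-:8]/[N+:1](C)=[CH:6]\C#N` to a carbon of the alkene. C6-C2 forms between the cyano-bearing carbon and the alkene carbon with two hydrogens. C8-C5 forms between the methylene end and the carbon that carries the carboxamide group. C2-C5 and N1-C6 each drop to a single bond. Every atom of both reactants stays in the one product molecule. Going round the new ring from the nitrogen, the atoms run N1, C8, C5, C2, C6, and C6 is bonded back to N1. C2 thus stands between the two ring carbons that carry substituents, C5 and C6, and both C2 and C8 are methylene groups in the ring. As drawn, C5 and C6 are stereocentres, each with one hydrogen and its own substituent, and the formal charges on N1 and C8 are gone from the product. The transition state of this step has the endo shape, with the carboxamide's carbonyl group s-cis to the reacting C2-C5 double bond.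

Counted from the complex of the two partners, the energies are electronic, at B3LYP-D3(BJ)/def2-SVP in the gas phase; how far a bond has come is measured by the share made of its change in Wiberg bond order from end to end of the path. The step has a barrier of 3.5 kcal/mol and a reaction energy of -42.7 kcal/mol. At the saddle point C6-C2 measures 2.32 Å (bond order 0.31) and C8-C5 measures 2.44 Å (bond order 0.25). At the saddle point the two forming bonds have come 26% of their way on the mean; its class, 258 steps computed alike, has a median of 27%, with eight of ten from 20% to 30%: this step lies inside that span. These steps split at their median reaction energy, -43.0 kcal/mol: the more downhill half has its saddle points at a median of 26%, the other half at 27%: within a point of each other: in this class the two halves do not part; this step is of the less downhill half. Beside two other classes computed alike, from the most downhill on, each with its median reaction energy and the median of how far the bonds have come at its saddle points: this step's own class, 258 steps: -43.0 kcal/mol, 27%; 142 steps of the kind a loss of carbon dioxide from a beta-lactone ([2+2] cycloreversion to an alkene): -14.7 kcal/mol, 59%; 158 steps of the kind a loss of carbon monoxide from a furan-2,3-dione to an alpha-oxoketene: +18.8 kcal/mol, 69%. Eight of ten or more of the steps of this step's class keep within 7 points of its median; allow for as much on a next step of the class. For steps of this kind the more reliable ωB97M-V/def2-TZVP puts the reaction energy about 9 kcal/mol lower than B3LYP-D3(BJ)/def2-SVP does, which would make it about -52 kcal/mol for this step. At ωB97M-V/def2-TZVP the median reaction energy for this step's class would be about -52 kcal/mol in place of -43.0 kcal/mol.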